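`[CH2:1]=[N+:7]=[N-:2].C[Si](C)(C)/[CH:5]=[CH:6]/C`

Student: When diazomethane adds to this silyl alkene, what do the bonds actually do on the way to the ring?

Begin with the bonds. Two bonds have to be made: C1-C5 forms, and N2-C6 forms. No bond is cut outright. The reaction as drawn is `[CH2:1]=[N+:7]=[N-:2].C[Si](C)(C)/[CH:5]=[CH:6]/C>>C[Si](C)(C)[C@@H:5]1[CH2:1][N:7]=[N:2][C@H:6]1C`. The one partner, `[CH2:1]=[N+:7]=[N-:2]`, is a chain of three atoms: the methylene carbon C1, the central nitrogen N7 with a formal positive charge, and the terminal nitrogen N2 with a formal negative charge. The other partner, `C[Si](C)(C)/[CH:5]=[CH:6]/C`, is an alkene in which C5 carries the trimethylsilyl group and C6 carries a methyl group. In the product `C[Si](C)(C)[C@@H:5]1[CH2:1][N:7]=[N:2][C@H:6]1C` the carbon end of the chain is joined to the carbon with silicon, and the nitrogen end is joined to the carbon with the methyl group. C5-C6 drops to a single bond, and so does C1-N7. The formal charges are gone, and the drawn product holds a ring of five atoms with a double bond between its two nitrogens.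

That leaves three questions. Does the path have a stop on the way? Where on it does the transition state lie? How do the two new bonds stand relative to each other there?

Two conventions are needed for what comes next. On the bonding side, the charges are IAO charges and the bond orders are of Wiberg's kind, in the IAO basis. On the energy side, unless something else is named, an energy here is an electronic energy at B3LYP-D3(BJ)/def2-SVP in the gas phase, and a barrier is counted from the complex of the two partners.

As for the course of the path, the path runs in one stage. The reacting atoms form a ring of five atoms at the transition state, and the transition state lies at 40% of the stretch of the path in which the bonds change. Judged by how far the bond changes have come, the transition state is early. For the two new bonds, C1-C5 and N2-C6 are about equally far along at the transition state.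

Now walk along the path and keep your eye on two things: the gap between C1 and C5, and the gap between N2 and C6. Look at a point beyond the transition state: at 52% of the stretch of the path in which the bonds change the electronic energy at B3LYP-D3(BJ)/def2-SVP in the gas phase is 15.8 kcal/mol above the complex of the two partners, with C1-C5 at 2.12 Å (bond order 0.53), N2-C6 at 2.15 Å (0.45).

Next go almost to the product end and ask how close the two contacts stand to ordinary single bonds. There, at 97% of that stretch the energy is -19.8 kcal/mol, with C1-C5 at 1.60 Å (bond order 0.96), N2-C6 at 1.67 Å (0.87).

What remains is the height of the climb itself. The saddle point stands for a 17.8 kcal/mol barrier in electronic energy above the complex of the two partners at B3LYP-D3(BJ)/def2-SVP in the gas phase. With the energy taken again on the same geometries, the calculation gives a 19.9 kcal/mol barrier in electronic energy above the complex of the two partners at ωB97M-V/def2-TZVP//B3LYP-D3(BJ)/def2-SVP in the gas phase.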